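`Br/[C:7](=[CH:5]/[CH:6]=[CH2:3])[CH:8]=[CH2:4]>>Br[C:7]1=[CH:8][CH2:4][CH2:3][CH:6]=[CH:5]1`

`N#Cc1cccc(/[C:7](=[CH:5]/[CH:6]=[CH2:3])[CH:8]=[CH2:4])c1>>N#Cc1cccc([C:7]2=[CH:8][CH2:4][CH2:3][CH:6]=[CH:5]2)c1`

The two reactions shown share their class: either one, taken from left to right as drawn, is a 6 pi electrocyclic ring closure.

The one change between the two structures is the group on C7: a bromine atom in the bromo member, a 3-cyanophenyl group in the 3-cyanophenyl member. On the left-hand side each member is an open chain of six carbons with three double bonds, running C3, C6, C5, C7, C8, C4, with C3 and C4 as its two methylene ends. On the right-hand side each member has a new six-membered ring with two double bonds, in which C3 and C4 are neighbouring methylene carbons. In both reactions the right-hand side has one bond that the left-hand side lacks: C3-C4 forms and closes the ring. No link between two atoms is lost. C3-C6, C5-C7 and C8-C4 each drop to a single bond, and C6-C5 and C7-C8 each rise to a double bond. The varied group stands directly on C7 on both sides, and C7 is itself one of the atoms whose bonds change. C4, an end of the new bond, lies two bonds from C7, and C3 lies three. In the 3-cyanophenyl member the phenyl ring is joined to C7 through one ring carbon, and the cyano group stands meta to that link, further off from the changing bonds.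

A difference of 1.0 kcal/mol or less is too close to call; above that, the lower reaction energy is the more negative or less positive one; the four numbers rest on the structures optimised in the gas phase; only the medium changes; the reaction energies stay electronic and at B3LYP-D3(BJ)/def2-SVP; for both members the reaction energy is taken between the reactant and the product, each at its lowest located minimum, right-hand side less left-hand side.

The reaction energies in the gas phase are -17.3 kcal/mol (the bromo member) and -18.8 kcal/mol (the 3-cyanophenyl member), so that the 3-cyanophenyl member lies 1.5 kcal/mol lower.

The bromo member's reaction energy in a conductor-like polarizable continuum model of toluene amounts to -17.0 kcal/mol, the 3-cyanophenyl member's to -18.5 kcal/mol; the 3-cyanophenyl member's reaction energy is the lower of the two, by 1.5 kcal/mol.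

Run the 3-cyanophenyl member's reaction forwards and the bromo member's backwards, on paper: the energy of that exchange is the 3-cyanophenyl member's reaction energy less the bromo member's.

From the gas phase to the conductor-like model of toluene, +0.3 kcal/mol is the shift of the bromo member's reaction energy and +0.3 kcal/mol that of the 3-cyanophenyl member's; the difference is -1.5 kcal/mol both times: unchanged to the tenth.

Within the class (108 counted pairs from 88 reactions), signs aside, the median is 0.2 kcal/mol for a reaction energy's shift and 0.1 kcal/mol for a difference's change, and 0.3 kcal/mol bounds the change in eight pairs out of ten; ranking is possible in the gas phase for 81 pairs: in the conductor-like model of toluene the ranking comes out the same in 77, opposite in none, too close to call in 4; that count includes this pair.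

If the pair is a new one of this class, no correction is applied: the difference in the gas phase is taken over in the conductor-like model of toluene, and eight times out of ten that misses by 0.3 kcal/mol or less; the ranking is kept in 77 of 81 ranked pairs; the 0.1 kcal/mol of a difference compares with 0.2 kcal/mol for a reaction energy on its own: at least double; what is measured is the change of medium, not the error of the continuum model.

In this pair the difference is the same to the tenth at both settings, within the rule's 0.3 kcal/mol; in the gas phase as in the conductor-like model of toluene, the lower reaction energy belongs to the 3-cyanophenyl member.

How often such an estimate holds was counted on some computed cases of the class; for further cases it may hold less often.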